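The bonds to be made and broken are read off `C=[C:7]([N:9]=[C:4](N)N)[O:2]N>>C=[C:7]=[N:9][C:4](N)(N)[O:2]N`: C4-O2 is the new bond, and C7-O2 is the bond that is lost. The steps of its class are taken from two public data sets and computed anew: those in which the same pattern of bonds between the same elements forms, breaks and changes in order. The reactant is an open chain with no ring and no formal charge on any atom. C7 is an alkene carbon: it carries a methylene end through a double bond, and its two other substituents are N9 and O2. N9 links C7 to C4, with a single bond to C7 and a double bond to C4. C4 is the carbon of a guanidine unit; besides N9 it bears two amino groups, and it has no bond to oxygen in the reactant. O2 stands between C7 and a terminal amino group, and its nitrogen-oxygen bond is not among the bonds that change. The reacting atoms are therefore C7, O2, C4 and N9, and at the saddle point they form a ring of four atoms. Alongside the exchange of partners at O2, the two bonds to N9 change in order: C4-N9 drops to a single bond, and C7-N9 rises to a double bond. One bond forms and one breaks, and no atom enters or leaves, so the product is an isomer of the reactant. What is new in it is a ketenimine unit, with C7 doubly bonded to both the methylene carbon and N9, and a saturated C4 that bears the aminooxy group through O2 beside its two amino groups and N9. On geometries from B3LYP-D3(BJ)/def2-SVP throughout: electronic energies in the gas phase, with barriers from the minimum at the reactant end of the path. This step's barrier reads 49.8 kcal/mol at B3LYP/def2-SVP and 48.8 kcal/mol at B3LYP-D3(BJ)/def2-SVP, a move by -1.0 kcal/mol. For that change the class's median is -0.7 kcal/mol over 72 steps computed alike; eight of ten lie between -1.3 kcal/mol and -0.2 kcal/mol; this step lies inside that span. What to allow for on a next step of this class computed alike: 0.6 kcal/mol around the barrier at B3LYP/def2-SVP with the class's median added, as in eight of ten or more of these steps. This step's own sum, 49.1 kcal/mol, misses its barrier at B3LYP-D3(BJ)/def2-SVP by 0.3 kcal/mol: within the allowance; taken as it is, the barrier at B3LYP/def2-SVP misses that at B3LYP-D3(BJ)/def2-SVP by 1.0 kcal/mol; this step is one of the 72 steps counted.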